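Here is the step we take today, so look at it with me: `c1coc(C/[C:3](=[O+:9]/[O-:2])[CH2:5]c2ccco2)c1>>c1coc(C/[C:3]([O:9][OH:2])=[CH:5]/c2ccco2)c1`.

The forecaster pictured O2 as the basic end of the molecule, reaching back to pluck H5 from C5. It expected the electrons left on C5 to flow toward C3, and it expected C3 and C5 to end up doubly bonded.

As drawn, from left to right, this step is a 1,4-shift of a hydrogen from the syn alkyl group of a carbonyl oxide to its end oxygen.

Now read the drawing yourself. On the left, C3 carries O9, a furylmethyl group and C5. O9 carries O2 at the end of the chain, and C5 carries H5, a second hydrogen and a furyl ring. O9 bears a formal positive charge and O2 a formal negative one. Which bonds must change? H5-O2 forms and H5-C5 breaks. C5-C3 rises to a double bond, and C3-O9 drops to a single bond.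

What should the climb cost? The forecaster reasoned that the furyl ring on C5 would be conjugated with the growing double bond at the transition state. It expected that ring to stabilise the partly formed double bond and the partial charge on C5. It thought the furylmethyl group would have only a small effect. It concluded that the activation of H5 by the ring should bring the barrier down.

And the transition state itself? The forecaster assumed that a single hydrogen in flight would stretch both partial bonds by similar amounts. It expected the two distances to lie close, with H5-C5 slightly the shorter and H5-O2 slightly the longer. It judged that the transition state would be central.

Now to the calculation. The level is ωB97M-V/def2-TZVP//B3LYP-D3(BJ)/def2-SVP in the gas phase and the energies are given in electronic energy, unless something else is named; a barrier is counted from the reactant at its lowest located minimum. How high is the climb, then? With the saddle point and the minima on both sides kept as optimised at B3LYP-D3(BJ)/def2-SVP, the barrier in electronic energy above the reactant at its lowest located minimum in the gas phase comes to 20.0 kcal/mol at B3LYP-D3(BJ)/def2-SVP, 18.6 kcal/mol at PBE0-D3(BJ)/def2-SVP, 19.5 kcal/mol at PBE0-D3(BJ)/def2-TZVP, 22.2 kcal/mol at ωB97X-D/def2-TZVP and 20.8 kcal/mol at ωB97M-V/def2-TZVP. The blind forecast of 14.0 kcal/mol for the barrier in electronic energy above the reactant at its lowest located minimum at ωB97M-V/def2-TZVP//B3LYP-D3(BJ)/def2-SVP in the gas phase lies 6.8 kcal/mol under the calculated value. Over the whole step you get a reaction energy in electronic energy between the separate, relaxed molecules of the two sides at ωB97M-V/def2-TZVP//B3LYP-D3(BJ)/def2-SVP in the gas phase that comes to -20.0 kcal/mol.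

Next, follow the hydrogen. On the carbon side the path opens with an H5-C5 distance of 1.10 Å at the reactant end of the path, and then you come to an H5-C5 distance of 1.36 Å at the transition state. The forecast of 1.30 Å for H5-C5 is 0.06 Å shorter than the calculated value and counts as a hit. Now cross to the oxygen side, where the calculation has an H5-O2 distance of 0.97 Å at the product end of the path and, in the saddle structure, an H5-O2 distance of 1.34 Å at the transition state. The forecast of 1.32 Å for H5-O2 is 0.02 Å shorter than the calculated value and counts as a hit.

What are the electrons doing meanwhile? You need a convention for that. The charges are IAO charges and the bond orders are of Wiberg's kind, in the IAO basis, at B3LYP-D3(BJ)/def2-SVP. Take the travelling hydrogen, where the path opens with a charge of 0.19 e on H5 at the reactant end of the path and then shows a charge of 0.25 e on H5 at the transition state. The atom it leaves has a charge of -0.29 e on C5 at the reactant end of the path and then a charge of -0.36 e on C5 at the transition state. The atom it joins has a charge of -0.47 e on O2 at the reactant end of the path and then a charge of -0.39 e on O2 at the transition state.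

Now the bonds themselves. The saddle structure shows H5-O2 with a bond order of 0.38 and H5-C5 with a bond order of 0.48. Beside these two stand C5-C3 with a bond order of 1.25 and C3-O9 with a bond order of 1.36.

How far along is that? H5-O2 has made 44% of its change in bond order, and H5-C5 has made 47% of its change in bond order. On average the two forming and breaking bonds stand at 46% of their change in bond order, and the calculation adds a synchronicity of 0.96 at the transition state. H5-C5 and H5-O2 are about equally far along at the transition state, and along the path the bonds change in one stage. The blind forecast that the transition state would be central holds: the transition state is central.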